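What barrier does the step `C[C:2](C)([C:3]#[CH:7])[O:1][S@@:5](=O)c1ccncc1>>C[C:2](C)=[C:3]=[CH:7][S:5](=O)(c1ccncc1)=[O:1]` have, and how far does that number differ from level to level?

One bond has to form, C7-S5, and one has to break, C2-O1. C2 carries two methyl groups, O1 and the alkyne carbon C3, and C3 is triple-bonded to the terminal carbon C7. S5 carries O1, a second oxygen and a pyridine ring. On the product side C2, C3 and C7 make an allene chain, and S5 has two doubly bonded oxygens. As drawn, C3-C2 rises to a double bond, O1-S5 rises to a double bond, and C7-C3 drops from triple to double. So O1 stays on S5 and parts from C2, while S5 becomes bonded to the terminal carbon C7. As drawn, from left to right, this step is a [2,3] rearrangement of a propargyl sulfinate to an allenyl sulfone.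

At the saddle point the reacting atoms O1, C2, C3, C7 and S5 form a ring of five atoms. That saddle point and the minima on both sides were optimised at B3LYP-D3(BJ)/def2-SVP, and every other level is a single point on those geometries. Two questions are open. What does each other level do to the barrier at the geometry's own level? And what does the barrier come to at each level? The setting, unless another is named: electronic energy, B3LYP-D3(BJ)/def2-SVP, the gas phase, with a barrier measured from the reactant at its lowest located minimum.

The level that differs from the geometry's own by its dispersion term alone comes at the start: from B3LYP-D3(BJ)/def2-SVP to B3LYP/def2-SVP//B3LYP-D3(BJ)/def2-SVP the barrier, counted from the reactant at its lowest located minimum, rises by 1.6 kcal/mol; both barriers are in electronic energy in the gas phase. With the basis set alone changed, from B3LYP-D3(BJ)/def2-SVP to B3LYP-D3(BJ)/6-31G(d)//B3LYP-D3(BJ)/def2-SVP the barrier, counted from the reactant at its lowest located minimum, falls by 2.9 kcal/mol; both barriers are in electronic energy in the gas phase. Three levels with other functionals remain. For the first of them, from B3LYP-D3(BJ)/def2-SVP to M06-2X/6-311+G(d,p)//B3LYP-D3(BJ)/def2-SVP the barrier, counted from the reactant at its lowest located minimum, rises by 6.3 kcal/mol; both barriers are in electronic energy in the gas phase. For the second, from B3LYP-D3(BJ)/def2-SVP to PBE0-D3(BJ)/def2-TZVP//B3LYP-D3(BJ)/def2-SVP the barrier, counted from the reactant at its lowest located minimum, falls by 5.7 kcal/mol; both barriers are in electronic energy in the gas phase. For the third, from B3LYP-D3(BJ)/def2-SVP to ωB97X-D/def2-SVP//B3LYP-D3(BJ)/def2-SVP the barrier, counted from the reactant at its lowest located minimum, rises by 5.7 kcal/mol; both barriers are in electronic energy in the gas phase.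

The same order of levels now serves for the barriers themselves, with the geometry's own level in front. With the saddle point and the minima on both sides kept as optimised at B3LYP-D3(BJ)/def2-SVP, the barrier in electronic energy above the reactant at its lowest located minimum in the gas phase comes to 29.7 kcal/mol at B3LYP-D3(BJ)/def2-SVP, 31.3 kcal/mol at B3LYP/def2-SVP, 26.8 kcal/mol at B3LYP-D3(BJ)/6-31G(d), 36.0 kcal/mol at M06-2X/6-311+G(d,p), 24.0 kcal/mol at PBE0-D3(BJ)/def2-TZVP and 35.4 kcal/mol at ωB97X-D/def2-SVP.

What does the whole step come to, from reactant to product? The geometry's own level yields a reaction energy of -1.6 kcal/mol between the reactant and the product, each at its lowest located minimum, in electronic energy at B3LYP-D3(BJ)/def2-SVP in the gas phase. The level that differs by its dispersion term yields a reaction energy of -1.5 kcal/mol between the reactant and the product, each at its lowest located minimum, in electronic energy at B3LYP/def2-SVP//B3LYP-D3(BJ)/def2-SVP in the gas phase. The level that differs by its basis set yields a reaction energy of -7.4 kcal/mol between the reactant and the product, each at its lowest located minimum, in electronic energy at B3LYP-D3(BJ)/6-31G(d)//B3LYP-D3(BJ)/def2-SVP in the gas phase. The three other functionals, in their order above, yield a reaction energy of 1.3 kcal/mol between the reactant and the product, each at its lowest located minimum, in electronic energy at M06-2X/6-311+G(d,p)//B3LYP-D3(BJ)/def2-SVP in the gas phase, a reaction energy of -20.3 kcal/mol between the reactant and the product, each at its lowest located minimum, in electronic energy at PBE0-D3(BJ)/def2-TZVP//B3LYP-D3(BJ)/def2-SVP in the gas phase and a reaction energy of -2.8 kcal/mol between the reactant and the product, each at its lowest located minimum, in electronic energy at ωB97X-D/def2-SVP//B3LYP-D3(BJ)/def2-SVP in the gas phase. Outside that comparison, ωB97M-V/def2-TZVP, which benchmarks usually find more accurate, gives this step a barrier of 30.4 kcal/mol on the same geometries. For steps of this kind ωB97M-V/def2-TZVP puts the reaction energy about 14 kcal/mol lower than M06-2X/6-311+G(d,p) does, which would make it about -13 kcal/mol for this step. In electronic energy the step is therefore downhill, not uphill.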